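What sits on the reacting atoms, and what has to be known before any energy can be trusted as a description of them? The step as drawn is `[CH2:7]=[N+:3]=[N-:2].CCC[C:1]#[C:9]C>>CCC[C:1]1=[C:9](C)[CH2:7][N:3]=[N:2]1`. C1 carries a propyl group and C9 a methyl group, so the two alkyne carbons differ. C7 is a bare methylene end with two hydrogens, bonded to N3, which bears the formal positive charge; N2, the terminal nitrogen, bears the formal negative charge. As drawn, from left to right, this step is a 1,3-dipolar cycloaddition of a diazo compound to an alkyne.

Which bonds must change? C7-C9 forms and N2-C1 forms, and the product is a five-membered ring. C7-N3 drops to a single bond, and C9-C1, drawn triple in the reactant, is drawn double in the product. At the saddle point the reacting atoms form a ring of five atoms.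

Where was that saddle point found? It was optimised, with the minima on both sides, at B3LYP-D3(BJ)/def2-SVP in the gas phase. Every other level here is a single point on those structures. How high is the barrier at the geometry's own level, and what do the other levels give? Unless something else is named, barriers are counted from the separated molecules and given in electronic energy, in the gas phase, at B3LYP-D3(BJ)/def2-SVP.

The starting figure is a 16.4 kcal/mol barrier in electronic energy above the separated molecules at B3LYP-D3(BJ)/def2-SVP in the gas phase. The single point with the same basis set gives a 22.4 kcal/mol barrier in electronic energy above the separated molecules at B3LYP/def2-SVP//B3LYP-D3(BJ)/def2-SVP in the gas phase. The single point with the other basis set yields a 20.6 kcal/mol barrier in electronic energy above the separated molecules at B3LYP/6-31G(d)//B3LYP-D3(BJ)/def2-SVP in the gas phase.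

What about the energy between the two ends of the step? The geometry's own level puts it at a reaction energy of -53.8 kcal/mol in electronic energy between the separate, relaxed molecules of the two sides at B3LYP-D3(BJ)/def2-SVP in the gas phase. The second level brings a reaction energy of -47.2 kcal/mol in electronic energy between the separate, relaxed molecules of the two sides at B3LYP/def2-SVP//B3LYP-D3(BJ)/def2-SVP in the gas phase. The third brings a reaction energy of -51.5 kcal/mol in electronic energy between the separate, relaxed molecules of the two sides at B3LYP/6-31G(d)//B3LYP-D3(BJ)/def2-SVP in the gas phase.

How far does each single-point barrier lie from the starting figure? Taking the levels in the same order, from B3LYP-D3(BJ)/def2-SVP to B3LYP/def2-SVP//B3LYP-D3(BJ)/def2-SVP the barrier, counted from the separated molecules, rises by 6.0 kcal/mol; both barriers are in electronic energy in the gas phase. For the remaining level, from B3LYP-D3(BJ)/def2-SVP to B3LYP/6-31G(d)//B3LYP-D3(BJ)/def2-SVP the barrier, counted from the separated molecules, rises by 4.2 kcal/mol; both barriers are in electronic energy in the gas phase.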